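Which bonds change in the step `CC/[N:4]=[C:5](\C)[N:2](CC(=O)OC)[C:1](C)=O>>CC[N:4](/[C:5](C)=[N:2]/CC(=O)OC)[C:1](C)=O`, and what margin belongs on its barrier? The bond C1-N4 has to be made and the bond C1-N2 has to be broken. As drawn, from left to right, this step is a 1,3-shift of an acyl group between the two nitrogens of an amidine. In the reactant, N2 carries three groups: an acetyl group through its carbonyl carbon C1, a methylene group that leads to a methyl ester group, and C5 through a single bond. C5 bears a methyl group and is joined to N4 by a double bond, and N4 bears an ethyl group. Neither structure carries a formal charge. C5 is the one carbon between the two nitrogens. The carbonyl carbon C1 passes from N2 to N4. In the product, N4 bears the ethyl and acetyl groups. N2-C5 rises to a double bond, and C5-N4 drops to a single bond. N2 ends with two partners, C5 and the methylene group. Barriers are heights above the reactant at its lowest located minimum; every barrier here is an electronic energy at B3LYP-D3(BJ)/def2-SVP; the geometries are those optimised in the gas phase, and a solvent model enters by single-point energies on them. From the gas phase to a conductor-like polarizable continuum model of toluene this step's barrier goes from 30.0 kcal/mol to 28.4 kcal/mol, and the shift is -1.6 kcal/mol. Taking the 86 counted steps of the class together, the same change of medium shifts the barrier by -1.1 kcal/mol in the median, and by -2.0 kcal/mol to -0.4 kcal/mol in eight of ten; this step, itself counted, lies within that span. Turning to a further step of this class, the class's rule gives that step's barrier in the conductor-like model of toluene as the one in the gas phase less 1.1 kcal/mol; the margin on that is 0.9 kcal/mol (so far does the span reach from its median); no error of a continuum model is in that margin, only the spread of the shift; at 0.9 kcal/mol the margin is over half of the median's 1.1 kcal/mol: the rule says which way the barrier shifts rather than how far. Worked through for this step, 30.0 kcal/mol less 1.1 kcal/mol equals 28.9 kcal/mol; computed in the conductor-like model of toluene, the barrier is 28.4 kcal/mol, and that leaves 0.5 kcal/mol, inside the margin; without the 1.1 kcal/mol of the rule the gap is 1.6 kcal/mol.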